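`O=[S@:8]1[CH2:9][C:5](c2c(F)c(F)c(F)c(F)c2F)=[CH:3][CH2:1][O:2]1`

C9-S8, C1-O2, C9-C5, C3-C1, O2-S8 and C5-C3 are the bonds that have to change in `O=[S@:8]1[CH2:9][C:5](c2c(F)c(F)c(F)c(F)c2F)=[CH:3][CH2:1][O:2]1>>O=[S:8]=[O:2].Fc1c(F)c(F)c([C:5](=[CH2:9])[CH:3]=[CH2:1])c(F)c1F`. The step drawn here, read from left to right, is a retro-hetero-Diels-Alder loss of sulfur dioxide from a sultine to a diene.

What is the starting molecule? It is a six-membered ring of S8, C9, C5, C3, C1 and O2, read in that order around the ring. S8 stands between O2 and C9, carries an exocyclic oxygen through a double bond, and is drawn as a stereocentre. C9 and C1 are methylene carbons. C5 and C3 share the one double bond of the ring.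

What stands on the reacting atoms beyond the ring? C5 carries a pentafluorophenyl group, a benzene ring with fluorine on each of its five remaining positions. C3 carries one hydrogen. The bonds of the aryl ring stay as drawn on both sides of the reaction.

Which bonds are broken outright? C9-S8 breaks, and C1-O2 breaks. These are the two links between the sulfur-oxygen unit and the four-carbon chain C9, C5, C3, C1. No new bond joins two atoms that were unbonded in the reactant.

Which bonds change their order? C9-C5 rises to a double bond, and C3-C1 rises to a double bond. C5-C3 drops to a single bond. O2-S8 rises to a double bond.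

What is new in the products? There are two molecules: sulfur dioxide, where S8 is no longer a stereocentre, and an open-chain diene with methylene ends at C9 and C1 and the pentafluorophenyl group on the inner carbon C5.

Barriers from the reactant at its lowest located minimum, in electronic energy, in the gas phase, on geometries optimised at B3LYP-D3(BJ)/def2-SVP. Between B3LYP-D3(BJ)/def2-SVP and B3LYP-D3(BJ)/def2-TZVP this step's barrier moves by -4.3 kcal/mol: from 21.1 kcal/mol to 16.8 kcal/mol. Eight of ten of the 78 steps of its class computed alike show a move between -5.3 kcal/mol and -3.2 kcal/mol, with a median of -4.6 kcal/mol: this step lies inside that span. What to allow for on a next step of this class computed alike: 1.4 kcal/mol around the barrier at B3LYP-D3(BJ)/def2-SVP with the class's median added, as in eight of ten or more of these steps. For this step too the sum came within the allowance: 16.5 kcal/mol, 0.3 kcal/mol from its barrier at B3LYP-D3(BJ)/def2-TZVP.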